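I start where the forecaster started. It saw the structures, the bonds that change, the level and the medium. It saw no number from the calculation.

Here is the step as drawn: `FC(F)(F)[C:2]([CH:8]=[CH2:7])=[CH2:6].C[C:4](C)=[CH:5]C(=O)C(F)(F)F>>C[C:4]1(C)[CH2:6][C:2](C(F)(F)F)=[CH:8][CH2:7][C@H:5]1C(=O)C(F)(F)F`. As drawn, from left to right, this step is a Diels-Alder reaction. Partner A is `[CH2:7]=[CH:8][C:2](=[CH2:6])C(F)(F)F`, which bears C2, C6, C7 and C8, and partner B is `C[C:4](C)=[CH:5]C(=O)C(F)(F)F`, which bears C4 and C5.

I read the structures. C2 carries the trifluoromethyl group. C2 is double-bonded to C6 and singly bonded to C8, and C8 is double-bonded to C7. C4 carries two methyl groups and is double-bonded to C5. C5 carries the trifluoroacetyl group. Two bonds form: C7-C5 and C6-C4. C5-C4 drops to a single bond. C7-C8 drops to a single bond, and so does C2-C6. C8-C2 rises to a double bond. The drawn product holds a six-membered ring.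

Now the forecaster's reasoning. It reasoned that the trifluoromethyl group on C2 would drain density from partner A. It reasoned that the trifluoroacetyl group on C5 would drain density from partner B. The forecaster concluded that neither partner would act as a good donor. The orbital interaction should then be weak. The barrier should then be high. The forecaster guessed a figure for that barrier.

The two methyl groups on C4 should hinder the approach of C6. The forecaster expected C6-C4 to be long and weakly formed at the transition state. It thought the trifluoroacetyl group could stabilize partial negative charge on C5. It mistook this for a reason why C7-C5 should be the more advanced bond, though stabilizing negative charge on C5 promotes earlier bonding at C4. The forecaster guessed a length for each of the two. The forecaster concluded that the transition state would be central. C7-C5 should be substantially formed while C6-C4 should trail.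

Now I go to the calculation, one item at a time. Geometry comes up for checking. I take the bond at the C5 end of partner B. The optimised structure has C7-C5 at 2.44 Å at the transition state. The forecast of 2.10 Å for C7-C5 was 0.34 Å too short.

Now the bond at the C4 end. There the saddle point has C6-C4 at 2.08 Å. The forecast of 2.55 Å for C6-C4 was 0.47 Å too long.

I want a scale for those distances. For scale I set beside them C7-C5 at 1.55 Å at the product end of the path and C6-C4 at 1.56 Å.

Distances give me no measure of progress. I need bond orders. Charges are IAO charges and bond orders are Wiberg bond orders in the IAO basis, at B3LYP-D3(BJ)/def2-SVP.

How far have the two new bonds come? In the calculation the saddle point carries C7-C5 with a bond order of 0.28 at the transition state and C6-C4 with a bond order of 0.45. C7-C5 stands at 29% of its change in bond order, and C6-C4 stands at 46% of its change in bond order. On average the two forming bonds stand at 37% of their change in bond order. The blind forecast that the transition state would be central does not hold: the transition state is early.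

I stay with the two new bonds. At the transition state, C7-C5 is less advanced than C6-C4. The blind forecast that C7-C5 would be the more advanced bond does not hold. I note a synchronicity of 0.77 at the transition state. The path has a single stage.

What about the bonds already drawn in the partners? Within partner A the transition state has C8-C2 with a bond order of 1.34 at the transition state, C7-C8 with a bond order of 1.55 and C2-C6 with a bond order of 1.41. Partner B's drawn double bond stands as C5-C4 with a bond order of 1.34.

One more look, at the charge on each partner. Partner A has given up 0.08 e of charge at the transition state, and partner B has taken up 0.08 e of charge at the transition state.

Now the energies, and I fix the terms once. Unless something else is named, an energy here is an electronic energy at ωB97M-V/def2-TZVP on geometries from B3LYP-D3(BJ)/def2-SVP in the gas phase and a barrier is counted from the separated molecules.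

I split the climb into the cost of distorting the partners and their interaction. The 19.5 kcal/mol of electronic energy to distort partner A, the 16.4 kcal/mol of electronic energy to distort partner B and the electronic interaction energy of -24.1 kcal/mol between them add up to the barrier of 11.8 kcal/mol in electronic energy above the separated molecules at B3LYP-D3(BJ)/def2-SVP in the gas phase.

I look at the step as a whole. It comes to a -45.1 kcal/mol reaction energy between the separate, relaxed molecules of the two sides, in electronic energy at ωB97M-V/def2-TZVP//B3LYP-D3(BJ)/def2-SVP in the gas phase.

Last comes the height of the saddle point under the convention I fixed. The computed step has a barrier that comes to 19.3 kcal/mol above the separated molecules, in electronic energy at ωB97M-V/def2-TZVP//B3LYP-D3(BJ)/def2-SVP in the gas phase. The blind forecast of 27.5 kcal/mol for the barrier in electronic energy above the separated molecules at ωB97M-V/def2-TZVP//B3LYP-D3(BJ)/def2-SVP in the gas phase was 8.2 kcal/mol too high.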